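Five atoms make up the ring in which the bonds change at the saddle point of this cycloaddition, and the reaction as drawn names them: `C[C:1]#[N+:5][O-:9].CO[C:7]1=[CH:2]CCCC1=O>>CO[C@@:7]12C(=O)CCC[C@@H:2]1[O:9][N:5]=[C:1]2C`. They are C1, N5 and O9 of the nitrile oxide and C7 and C2 of the cyclic enone. The nitrile oxide `C[C:1]#[N+:5][O-:9]` carries a methyl group on C1. C1 is joined by a triple bond to N5, which bears a formal positive charge, and N5 is joined by a single bond to O9, which bears a formal negative charge. The enone `CO[C:7]1=[CH:2]CCCC1=O` is a six-membered carbocycle whose ring double bond runs between C7 and C2. C7 bears a methoxy group and is joined to the ketone carbon. C2 bears one hydrogen and is joined to a chain of three methylene groups, which leads round to the ketone carbon and closes the ring.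

The ends of the nitrile oxide unit are C1 and O9, the ends of the alkene unit are C7 and C2, and the product `CO[C@@:7]12C(=O)CCC[C@@H:2]1[O:9][N:5]=[C:1]2C` shows how they pair: C1 with C7, O9 with C2. C1-C7 forms and O9-C2 forms in the same step, so two bonds form and none is drawn as breaking. In the product C7 has four bonds to non-hydrogen atoms: the methoxy oxygen, the ketone carbon, C2 and C1. C2 carries O9, its hydrogen, a methylene carbon and C7. C1 keeps its methyl group, and the formal charges on N5 and O9 are gone. The six-membered carbocycle is still there in the product, with C7 and C2 as its fusion atoms.

No structure was relaxed in a solvent: each number there rests on single points at the gas-phase geometries and is set against the gas phase; energies are electronic, at B3LYP-D3(BJ)/def2-SVP, the barrier counted from the complex of the two partners; 0.5 kcal/mol or less counts as about the same. For this step the calculation gives a barrier of 20.6 kcal/mol in the gas phase. Acetonitrile lowers the barrier by 0.3 kcal/mol in the conductor-like model and raises it by 0.1 kcal/mol in SMD: both count as about the same as in the gas phase. The ketone carbon stands outside the bonds that change, joined to C7 in the enone and in the product alike. Toluene lowers the barrier by 0.1 kcal/mol in the conductor-like model and raises it by 0.7 kcal/mol in SMD: the first counts as about the same as in the gas phase. Acetonitrile and toluene leave the barrier about where the other does, 0.2 kcal/mol apart, both in the conductor-like model. Charges are IAO charges. The labelled atoms are C1, N5 and O9 of the nitrile oxide and C7 and C2 of the enone as drawn: C1-C7 and O9-C2 form, C7-C2 drops to a single bond, and C1-N5 is a triple bond in the reactant and a double bond in the product. At the transition state the labelled atoms bear 0.25 e less charge, signs aside, than at the reactant end of the path. In every 100 steps computed alike whose labelled atoms bear over 0.10 e less charge, signs aside, at the transition state, acetonitrile in the conductor-like model lowers the barrier in 31, raises it in 33 and leaves it about the same in 36: this step belongs to the 36 with about the same barrier; in SMD acetonitrile leaves this step's barrier about the same.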